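Question: in the fragmentation `C[C:8](N)([CH:7]=O)[CH3:1]>>C[C:8](N)=[CH2:1].O=[CH2:7]`, which bonds change, how far has each come at the saddle point, and how high is the barrier?

Read the reactant `C[C:8](N)([CH:7]=O)[CH3:1]` as drawn. C8 is a saturated carbon that bears four groups: an amino group, an unlabelled methyl group, the formyl carbon C7 and the methyl carbon C1. H1 is one of the hydrogens on C1. In the products, `C[C:8](N)=[CH2:1]` keeps C8, C1, the amino group and the other methyl group, while `O=[CH2:7]` holds C7 with its oxygen and the former H1. So C8-C7 breaks, C1-H1 breaks and C7-H1 forms, and C8-C1 rises to a double bond. The reacting atoms C1, H1, C7 and C8 form a ring of four atoms at the transition state.

From the structures alone, the forecaster expected a high barrier for a hydrogen transfer through so small a ring, where orbital overlap should be poor. The forecaster reasoned that the lone pair of the amino group could stabilise positive charge growing on C8 as the formyl group departs. It reasoned that this help should bring the barrier to the low side of what such eliminations would need. The forecaster argued that the same donor should leave C8-C7 heavily stretched at the saddle point. It thought that the formyl carbon would need to loosen from C8 so that it could reach H1 as a base. H1 was therefore expected to be still largely attached to C1, with C1-H1 stretched only in part.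

The RGD1 data set gives the saddle point and the energies: electronic energies at B3LYP-D3/TZVP in the gas phase, each side as the set optimised it, each molecule on its own. Ours, on the set's geometries, are the bond orders (Wiberg, IAO basis) and the IAO charges, at B3LYP-D3(BJ)/def2-SVP. The set assigned the saddle point to this reaction with a trained classifier, and it reports no path followed from it at a DFT level.

The optimised saddle point has 1.25 Å for C7-H1 and 1.56 Å for C1-H1 and 1.78 Å for C8-C7 at the transition state. For the breaking bond to hydrogen, the forecast of 1.25 Å for C1-H1 is 0.31 Å shorter than the calculated value. The forecast of 2.30 Å for C8-C7 is 0.52 Å longer than the calculated value. How far has each bond come in bond order? In the calculation C8-C7 stands at 37% of its change in bond order, and C1-H1 stands at 71% of its change in bond order. The new bond to the formyl carbon is next: C7-H1 stands at 63% of its change in bond order. On the two breaking bonds set side by side, the blind forecast that C8-C7 would be further along than C1-H1 at the transition state does not hold: at the transition state, C8-C7 is less advanced than C1-H1. Where does the saddle point stand between the two sides? Here the three forming and breaking bonds have made 57% of their change in bond order on average at the transition state, and the transition state is central.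

How high is the climb? The data set's energies yield a barrier above the reactant that comes to 74.2 kcal/mol. Regarding that height, the blind forecast of 74.0 kcal/mol for the barrier lies 0.2 kcal/mol under the calculated value and counts as a hit. The two sides differ by a reaction energy of 23.8 kcal/mol. The way back faces a 50.4 kcal/mol reverse barrier above the separate products.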